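`C[CH:8]=[C:4]=O.BrC=[C:9]=[O:2]`

Start with the two partners. In the first, C8 carries a methyl group and a hydrogen and is double-bonded to C4, the ketene carbon that holds its own oxygen. In the second, C9 is double-bonded to O2 and also to a carbon that bears the bromine and a hydrogen. The reaction as drawn is `C[CH:8]=[C:4]=O.BrC=[C:9]=[O:2]>>C[C@H:8]1[C:4](=O)[O:2]/[C:9]1=C\Br`.

As drawn, from left to right, this step is a [2+2] cycloaddition of two ketenes to a 4-alkylidene beta-lactone (the diketene type).

Now read the product. C8-C9 forms and C4-O2 forms, so a ring of four atoms closes: C8, C4, O2 and C9. C8-C4 drops to a single bond, and C9-O2 drops to a single bond. The methyl group stays on C8, C4 keeps its carbonyl oxygen, and the carbon with the bromine stays double-bonded to C9, outside the ring.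

The saddle point and the minima on both sides were optimised at B3LYP-D3(BJ)/def2-SVP, and every other level here is a single point on those geometries. How high is the barrier at each of these levels? What reaction energy does each one give? How far does each barrier lie from the one at the level of the geometries?

Unless something else is named, an energy here is an electronic energy at B3LYP-D3(BJ)/def2-SVP in the gas phase, and a barrier is counted from the separated molecules. The climb to the saddle point comes out as an 11.9 kcal/mol barrier in electronic energy above the separated molecules at B3LYP-D3(BJ)/def2-SVP in the gas phase. The next single point yields a 12.8 kcal/mol barrier in electronic energy above the separated molecules at B3LYP-D3(BJ)/def2-TZVP//B3LYP-D3(BJ)/def2-SVP in the gas phase. Next comes an 8.4 kcal/mol barrier in electronic energy above the separated molecules at PBE0-D3(BJ)/def2-SVP//B3LYP-D3(BJ)/def2-SVP in the gas phase, and then an 8.4 kcal/mol barrier in electronic energy above the separated molecules at PBE0-D3(BJ)/def2-TZVP//B3LYP-D3(BJ)/def2-SVP in the gas phase. The two remaining single points give a 12.3 kcal/mol barrier in electronic energy above the separated molecules at ωB97M-V/def2-TZVP//B3LYP-D3(BJ)/def2-SVP in the gas phase and a 12.9 kcal/mol barrier in electronic energy above the separated molecules at ωB97X-D/def2-SVP//B3LYP-D3(BJ)/def2-SVP in the gas phase.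

Now the reaction energies. The step carries a -34.0 kcal/mol reaction energy in electronic energy between the separate, relaxed molecules of the two sides at B3LYP-D3(BJ)/def2-SVP in the gas phase. The single points then give a -28.2 kcal/mol reaction energy in electronic energy between the separate, relaxed molecules of the two sides at B3LYP-D3(BJ)/def2-TZVP//B3LYP-D3(BJ)/def2-SVP in the gas phase, and next a -41.9 kcal/mol reaction energy in electronic energy between the separate, relaxed molecules of the two sides at PBE0-D3(BJ)/def2-SVP//B3LYP-D3(BJ)/def2-SVP in the gas phase. After these stands a -37.6 kcal/mol reaction energy in electronic energy between the separate, relaxed molecules of the two sides at PBE0-D3(BJ)/def2-TZVP//B3LYP-D3(BJ)/def2-SVP in the gas phase. The series goes on with a -34.5 kcal/mol reaction energy in electronic energy between the separate, relaxed molecules of the two sides at ωB97M-V/def2-TZVP//B3LYP-D3(BJ)/def2-SVP in the gas phase and closes with a -39.0 kcal/mol reaction energy in electronic energy between the separate, relaxed molecules of the two sides at ωB97X-D/def2-SVP//B3LYP-D3(BJ)/def2-SVP in the gas phase.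

That leaves the distance of each barrier from the one at the level of the geometries, taken in the order used above. Going from B3LYP-D3(BJ)/def2-SVP to B3LYP-D3(BJ)/def2-TZVP//B3LYP-D3(BJ)/def2-SVP, in electronic energy in the gas phase, moves the barrier, counted from the separated molecules, by 0.9 kcal/mol, which counts as about the same. For the next single point, going from B3LYP-D3(BJ)/def2-SVP to PBE0-D3(BJ)/def2-SVP//B3LYP-D3(BJ)/def2-SVP, in electronic energy in the gas phase, lowers the barrier, counted from the separated molecules, by 3.5 kcal/mol. Then, going from B3LYP-D3(BJ)/def2-SVP to PBE0-D3(BJ)/def2-TZVP//B3LYP-D3(BJ)/def2-SVP, in electronic energy in the gas phase, lowers the barrier, counted from the separated molecules, by 3.5 kcal/mol. In the next case, going from B3LYP-D3(BJ)/def2-SVP to ωB97M-V/def2-TZVP//B3LYP-D3(BJ)/def2-SVP, in electronic energy in the gas phase, moves the barrier, counted from the separated molecules, by 0.4 kcal/mol, which counts as about the same. And for the last single point, going from B3LYP-D3(BJ)/def2-SVP to ωB97X-D/def2-SVP//B3LYP-D3(BJ)/def2-SVP, in electronic energy in the gas phase, moves the barrier, counted from the separated molecules, by 1.0 kcal/mol, which counts as about the same.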